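`C[C:5](C)=[C:7](N)[CH3:2].C[C:8](C)=[CH2:4]`

On seeing the structures, the forecaster thought of a thermal ene reaction. The bonds that change are plain from the drawing: C2-H2 breaks, C4-H2 forms, C5-C8 forms. Who carries which atom? Partner A is `C[C:5](C)=[C:7]([CH3:2])N`, which bears C2, H2, C5 and C7, and partner B is `[CH2:4]=[C:8](C)C`, which bears C4 and C8. The reacting atoms C2, H2, C4, C8, C5 and C7 close a ring of six atoms at the transition state.

What would help and what would hinder such a step? The forecaster reasoned that the amino group on C7 should push electron density toward C5 and so help the attack on the other alkene. It thought that the second alkene, having no activating group, would be a poor match for this push. The forecaster argued further that a new bond between two carbons that each already carry two methyl groups should form reluctantly. It expected the hindrance to outweigh the help of the nitrogen, and it expected a demanding climb from the complex of the two molecules.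

What would the saddle point look like? The forecaster pictured the hydrogen roughly midway between its two carbons, with the bond from C2 to H2 expected to be stretched accordingly. It reasoned that the four methyl groups should keep the distance between C5 and C8 long. From the hydrogen midway and a carbon-carbon bond only partly made, the forecaster concluded that the transition state would lie centrally on the path.

Now the geometry of the optimised saddle point, beginning with the hydrogen. On the side that it leaves, the structure starts with C2-H2 at 1.10 Å at the reactant end of the path and reaches C2-H2 at 1.43 Å at the transition state. For this distance, the forecast of 1.40 Å for C2-H2 is 0.03 Å shorter than the calculated value and counts as a hit. On the side that receives the hydrogen, the calculation has C4-H2 at 1.37 Å, on the way to C4-H2 at 1.10 Å at the product end of the path.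

How close have the two carbons come? The saddle point shows C5-C8 at 2.38 Å at the transition state, and the finished bond appears as C5-C8 at 1.60 Å at the product end of the path. The blind forecast of 2.20 Å for C5-C8 at the transition state is 0.18 Å shorter than the calculated value.

How far has each bond changed? A word on the measures is needed here: the charges are IAO charges and the bond orders are of Wiberg's kind, in the IAO basis, at B3LYP-D3(BJ)/def2-SVP. For the hydrogen, C2-H2 stands at 55% of its change in bond order at the transition state, and C4-H2 stands at 51% of its change in bond order. Between the carbons, C5-C8 stands at 38% of its change in bond order. Over the whole set, on average the three forming and breaking bonds stand at 48% of their change in bond order. The analysis also assigns a synchronicity of 0.90 at the transition state, and along the path the bonds change in one stage. As to where on the path the saddle point lies, the blind forecast that the transition state would be central holds: the transition state is central.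

Does charge pass between the molecules? In the computed structure partner A has given up 0.11 e of charge at the transition state, and partner B has taken up 0.11 e of charge at the transition state. Among the frontier orbitals, the gap from the HOMO of partner A to the LUMO of partner B at B3LYP-D3(BJ)/def2-SVP, 5.6 eV, is smaller than the gap from the HOMO of partner B to the LUMO of partner A at B3LYP-D3(BJ)/def2-SVP, 7.9 eV.

What does it cost to get there? The convention comes before any energy: unless something else is named, an energy here is an electronic energy at ωB97M-V/def2-TZVP on geometries from B3LYP-D3(BJ)/def2-SVP in the gas phase, and a barrier is counted from the complex of the two partners. Bending the two molecules into shape has its price, and the electronic distortion energy of partner B at B3LYP-D3(BJ)/def2-SVP in the gas phase, 20.3 kcal/mol, is smaller than that of partner A, 39.8 kcal/mol. Against this stands an electronic interaction energy of -28.6 kcal/mol between the two distorted partners at the transition state at B3LYP-D3(BJ)/def2-SVP in the gas phase. Counted from the free molecules, the geometry level yields a barrier in electronic energy above the separated molecules at B3LYP-D3(BJ)/def2-SVP in the gas phase that comes to 31.4 kcal/mol. Across the whole step the calculation finds a reaction energy in electronic energy between the minima at the two ends of the path at ωB97M-V/def2-TZVP//B3LYP-D3(BJ)/def2-SVP in the gas phase that comes to -12.8 kcal/mol.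

How high, then, is the climb from the complex? The answer of the calculation is a barrier in electronic energy above the complex of the two partners at ωB97M-V/def2-TZVP//B3LYP-D3(BJ)/def2-SVP in the gas phase that comes to 45.5 kcal/mol. On this height, the blind forecast of 36.0 kcal/mol for the barrier in electronic energy above the complex of the two partners at ωB97M-V/def2-TZVP//B3LYP-D3(BJ)/def2-SVP in the gas phase lies 9.5 kcal/mol under the calculated value.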